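`C[c:4]1o[c:5](C)[cH:2][cH:7]1.COC[C:3](C)=[S:9]>>COC[C@:3]1(C)[C@@:4]2(C)O[C@:5](C)([CH:2]=[CH:7]2)[S:9]1`

`C[c:4]1o[c:5](C)[cH:2][cH:7]1.C[C:3](C1CC1)=[S:9]>>C[C@@:4]12O[C@@:5](C)([CH:2]=[CH:7]1)[S:9][C@@:3]2(C)C1CC1`

Each of the two reactions drawn here, read from left to right, is a hetero-Diels-Alder reaction of a diene with a thiocarbonyl compound.

Same in both: the diene, a furan ring with a methyl group on each of C4 and C5, the two carbons bonded to the ring oxygen, while C2 and C7 each carry one hydrogen. Same too: the partner's reacting unit, the C3-S9 double bond, with a methyl group on C3. In the methoxymethyl member and the cyclopropyl member alike, two bonds form: C4-C3 and C5-S9. No bond breaks outright. C3-S9, C4-C7 and C2-C5 each drop to a single bond, and C7-C2 rises to a double bond.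

The one changed group is the other substituent on C3, so it sits directly on an atom that gains a bond. In the methoxymethyl member, a methylene links C3 to an ether oxygen that carries a methyl group. In the cyclopropyl member, a three-carbon ring is joined to C3 through one of its carbons.

Each product is a bridged bicycle with bridgeheads C4 and C5, linked through the ring oxygen, through C7-C2, and through C3-S9. C3 is now a saturated ring carbon bearing its methyl group and the changed group.

The barriers are given at B3LYP-D3(BJ)/def2-SVP, in the gas phase, all of them; either member's barrier starts from the separated molecules; a gap is called only where it is larger than 1.0 kcal/mol; no structure is optimised anew for the other kind of energy: geometries and harmonic frequencies are those of B3LYP-D3(BJ)/def2-SVP; a free energy here means 298.15 K and an ideal gas at 1 atm for every molecule; from two separated molecules a barrier in free energy also counts the free motion that is lost when the two move as one at the saddle point, which the electronic energy leaves out.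

The barriers in electronic energy are 6.9 kcal/mol for the methoxymethyl member and 11.0 kcal/mol for the cyclopropyl member; the gap is 4.1 kcal/mol, and the lower barrier is the methoxymethyl member's.

In free energy, the methoxymethyl member has a barrier of 22.9 kcal/mol and the cyclopropyl member one of 26.5 kcal/mol; the gap is 3.6 kcal/mol, and the lower barrier is the methoxymethyl member's.

The barriers move by +16.0 kcal/mol for the methoxymethyl member and by +15.5 kcal/mol for the cyclopropyl member between electronic energy and free energy; taken as the cyclopropyl member's barrier less the methoxymethyl member's, the gap is +4.1 kcal/mol in electronic energy and +3.6 kcal/mol in free energy, a move of 0.5 kcal/mol.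

With 80 pairs of 107 reactions of this class counted, by size, the median move is 14.8 kcal/mol for a barrier and 0.2 kcal/mol for a gap, and eight gaps of ten move by 0.6 kcal/mol or less; of the 57 pairs whose gap is called in electronic energy, the order in free energy is the same in 54, the reverse in none and too close to call in 3; this pair is among those counted.

If a further pair of this class is in question, the gap in electronic energy stands for the gap in free energy, give or take 0.6 kcal/mol in eight cases of ten; a single barrier is another matter: its median move, 14.8 kcal/mol, is at least twice the gap's, 0.2 kcal/mol; how true the harmonic treatment is lies outside these numbers.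

Worked on this pair: a move of 0.5 kcal/mol, within the allowance of 0.6 kcal/mol; the pair's order holds: the methoxymethyl member has the lower barrier in electronic energy and in free energy.

How often such an estimate holds was counted on some computed cases of the class; for further cases it may hold less often.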